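Two bonds have to be made in `CC(=O)c1cccc([C:4]#[N+:8][S-:9])c1.Cl[C:5]#[CH:2]>>CC(=O)c1cccc(-[c:4]2[n:8][s:9][cH:2][c:5]2Cl)c1`: C4-C5 forms between the carbon end of the three-atom chain and the alkyne carbon that carries chlorine, and S9-C2 forms between the sulfur end of that chain and the alkyne carbon that carries hydrogen.

The first molecule is a benzene ring with two substituents meta to each other: an acetyl group and the chain of C4, N8 and S9, attached through C4. N8 has a formal positive charge, and S9, at the open end of the chain, has a formal negative charge. The second molecule is chloroacetylene, a two-carbon alkyne with chlorine on C5 and hydrogen on C2.

No bond is drawn as breaking outright. C4-N8 and C5-C2 are both drawn triple in the starting molecules and both end up as ring bonds.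

The product has a new five-membered ring of three carbons, one nitrogen and one sulfur. In that ring, C4 now bears the acetylphenyl group and is bonded to C5, which bears the chlorine. C2 bears the hydrogen and is bonded to S9, which is joined to N8.

A card (the numbers of one class's reactions, counted together) of this reaction's class rests on 37 reactions that we have computed ourselves; each is, as drawn, a 1,3-dipolar cycloaddition of a nitrile sulfide to an alkyne; these reactions all pair a nitrile sulfide with a terminal alkyne; for each the path counted is the one that bonds the substituted carbon of the alkyne to the carbon end of the dipole. Measured from the separated molecules, every barrier here is an electronic energy at ωB97M-V/def2-TZVP//B3LYP-D3(BJ)/def2-SVP in the gas phase. From 10.7 kcal/mol to 12.5 kcal/mol run the middle eight tenths of the card's barriers; the median of all is 11.8 kcal/mol. Estimating each member by the median of all the others gives a mean absolute error of 0.6 kcal/mol, and 100% of the members come out within two kcal/mol. This reaction's own estimate, made without it, is 11.8 kcal/mol. 11.8 kcal/mol is the barrier from this reaction's own calculation. Held against the range that eight in ten of the card's barriers fill, this barrier lies inside it. Estimate and calculation agree to the tenth, where the card's mean error is 0.6 kcal/mol. At the saddle point, for C4-C5 the card's middle eight tenths run from 2.38 Å to 2.40 Å, the card's estimate is 2.38 Å, the calculated length 2.39 Å; for S9-C2 the card's middle eight tenths run from 2.66 Å to 2.68 Å, the card's estimate is 2.67 Å, the calculated length 2.67 Å.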